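Notes for later, one step: `[N-:4]=[N+:1]=[O:9].C[C:7]#[C:6]c1cccc(F)c1>>C[c:7]1[o:9][n:1][n:4][c:6]1-c1cccc(F)c1`.

The forecaster thought straight away that the three-atom molecule on the left would be a sluggish dipole. As drawn, from left to right, this step is a 1,3-dipolar cycloaddition of nitrous oxide to an alkyne. Partner A is `[N-:4]=[N+:1]=[O:9]`, which bears N1, N4 and O9, and partner B is `C[C:7]#[C:6]c1cccc(F)c1`, which bears C6 and C7. Reading the drawing: N4 bonds to C6 and O9 bonds to C7, and those are the two bonds that form. The aryl ring stands on C6 and the methyl group on C7. The product is a five-membered ring that runs O9, N1, N4, C6, C7 and back to O9.

The forecaster reasoned that the frontier orbitals of partner A would lie low and would be poorly matched to an unpolarized alkyne. It thought that partner A would have to bend sharply from its linear shape to reach the ring. Neither the methyl group nor the fluorinated aryl ring should activate the triple bond strongly. The forecaster concluded that the barrier should be high.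

The forecaster judged that the two new bonds would be unequal in length. It reasoned that N4 would be the more nucleophilic end of partner A (probably a mistake, as in nitrous oxide that is usually the oxygen) and that C6 could spread developing charge into the aryl ring, so N4-C6 should be the shorter bond. On those premises, it expected O9-C7 to be the longer bond, with a less reactive oxygen end meeting a less stabilized carbon. The forecaster reasoned that a high barrier and an only modestly exothermic step would place the transition state centrally on the path.

From here on, the calculation. One convention first: unless the sentence names something else, read every energy as electronic energy at ωB97M-V/def2-TZVP on geometries from B3LYP-D3(BJ)/def2-SVP in the gas phase and every barrier as measured from the complex of the two partners. Another for later: the bond orders are of Wiberg's kind, in the IAO basis and the charges are IAO charges, at B3LYP-D3(BJ)/def2-SVP.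

Start with the frontier orbitals. Partner B has the HOMO of partner B at -6.4 eV at B3LYP-D3(BJ)/def2-SVP and the LUMO of partner B at -1.1 eV at B3LYP-D3(BJ)/def2-SVP. Partner A has the HOMO of partner A at -9.4 eV at B3LYP-D3(BJ)/def2-SVP and the LUMO of partner A at -0.5 eV at B3LYP-D3(BJ)/def2-SVP. Pairing them across, the gap from the HOMO of partner B to the LUMO of partner A at B3LYP-D3(BJ)/def2-SVP, 5.9 eV, is smaller than the gap from the HOMO of partner A to the LUMO of partner B at B3LYP-D3(BJ)/def2-SVP, 8.3 eV.

How high is the climb? The calculation arrives at a barrier that comes to 32.7 kcal/mol in electronic energy above the complex of the two partners at ωB97M-V/def2-TZVP//B3LYP-D3(BJ)/def2-SVP in the gas phase. The blind forecast of 29.0 kcal/mol for the barrier in electronic energy above the complex of the two partners at ωB97M-V/def2-TZVP//B3LYP-D3(BJ)/def2-SVP in the gas phase came out 3.7 kcal/mol too low. Over the full step there is a reaction energy of -42.9 kcal/mol in electronic energy between the minima at the two ends of the path at ωB97M-V/def2-TZVP//B3LYP-D3(BJ)/def2-SVP in the gas phase. At this level, the step is more exothermic than the forecaster expected. The path has a single stage.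

Now the geometry of the saddle point. The optimised structure has O9-C7 measuring 2.16 Å at the transition state. The forecast of 2.40 Å for O9-C7 came out 0.24 Å too long. At the nitrogen end of the new ring, the same structure has N4-C6 measuring 2.07 Å. The forecast of 2.05 Å for N4-C6 came out 0.02 Å too short, which counts as a hit. The finished ring has O9-C7 measuring 1.33 Å at the product end of the path and N4-C6 measuring 1.38 Å.

Next, the electrons. Between the partners, partner B has given up 0.10 e of charge at the transition state, and partner A has taken up 0.10 e of charge at the transition state.

How far have the bonds come by then? Around the ring, the saddle point carries an O9-N1 bond order of 1.43 at the transition state, an N1-N4 bond order of 2.13 and a C7-C6 bond order of 2.36. On the new bonds, the bond order of O9-C7 at the transition state, 0.26, is smaller than that of N4-C6, 0.36. O9-C7 has covered 22% of the way to its product bond order at the transition state, and N4-C6 has covered 29% of the way to its product bond order. The two forming bonds have made 26% of their change in bond order on average. As for where the saddle point sits on the path, the blind forecast that the transition state would be central does not hold: the transition state is early.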